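I start from what is drawn. The reactant is `[H]/[N:7]=[C:6](/N)[CH:3]=[C:1]=O`. C1 is the middle carbon of a ketene unit and carries the terminal oxygen. C3 is next to it and bears one hydrogen. C6 bears an exocyclic amino group and is doubly bonded to N7. N7 carries one hydrogen. The product is `N[C:6]1=[CH:3][C:1](=O)[NH:7]1`, a ring of four atoms: N7, C1, C3, C6.

Which bonds must change? N7-C1 forms, and that closes the ring. C3-C1 drops to a single bond. C6-C3 rises to a double bond. C6-N7 drops to a single bond. No bond breaks. The oxygen stays doubly bonded to C1 and the amino group stays on C6.

Now the expectations, taken from a blind forecaster who saw only the structures. The forecaster reasoned that the amino group on C6 pushes electron density onto N7 and makes it a stronger nucleophile than a plain imine nitrogen. It reasoned that the ketene carbon is strongly electrophilic and that the terminal oxygen could take up the developing charge. Against this, the forecaster thought that making so small a ring would keep the barrier from being trivial. On the position, the forecaster pictured a saddle point with the new bond long but clearly forming and the shift in the chain about midway, so it expected a central transition state. On the shape, the forecaster argued that a single forming bond and a smooth shift of the double bonds should give a path in one stage, and it expected no hidden intermediate.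

I commit to following one bond, N7-C1. I need conventions to do that. For the energies, barriers are counted from the minimum at the reactant end of the path; unless something else is named they are given in electronic energy, in the gas phase, at B3LYP-D3(BJ)/def2-SVP. For the bonds, the bond orders are of Wiberg's kind, in the IAO basis.

I begin near the reactant end and look at the gap between the nitrogen and the ketene carbon. The calculation gives that at 3% of the stretch of the path in which the bonds change the electronic energy at B3LYP-D3(BJ)/def2-SVP in the gas phase is 11.5 kcal/mol above the minimum at the reactant end of the path, with N7-C1 at 2.44 Å (bond order 0.09).

Next I want the top of the profile. How high is it? The calculation gives a 22.1 kcal/mol barrier in electronic energy above the minimum at the reactant end of the path at B3LYP-D3(BJ)/def2-SVP in the gas phase. With the second functional on the same geometries it gives a 24.0 kcal/mol barrier in electronic energy above the minimum at the reactant end of the path at ωB97M-V/def2-TZVP//B3LYP-D3(BJ)/def2-SVP in the gas phase. On the height: the blind forecast of 19.0 kcal/mol for the barrier in electronic energy above the minimum at the reactant end of the path at B3LYP-D3(BJ)/def2-SVP in the gas phase came out 3.1 kcal/mol too low.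

Where does that top lie on the way? By the calculation, the transition state comes at 36% of the stretch of the path in which the bonds change. On the position: the blind forecast that the transition state would be central does not hold: judged by how far the bond changes have come, the transition state is early.

I move on past the top and look at the same nitrogen-carbon gap again. The calculation gives that at 50% of the stretch of the path in which the bonds change the electronic energy at B3LYP-D3(BJ)/def2-SVP in the gas phase is 20.0 kcal/mol above the minimum at the reactant end of the path, with N7-C1 at 2.00 Å (bond order 0.50).

One question is left. Does the path hide a second stage anywhere? On the shape: the blind forecast that the path would run in one stage holds: along the path the bonds change in one stage.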